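`CO[c:2]1[n:1][cH:9][nH:7][cH:3]1`

Bonds for this step: N7-C9 breaks, and that is the only bond that is cut. The ring of `CO[c:2]1[n:1][cH:9][nH:7][cH:3]1` has five members, N1, C2, C3, N7 and C9, so cutting one ring bond opens it to a chain, `[H]/[N:7]=[CH:3]/[C-:2](OC)[N+:1]#[CH:9]`. As drawn, C9-N1 rises to a triple bond, C3-N7 rises to a double bond, and C2-C3 drops to a single bond. The methoxy group stays on C2 and the hydrogen stays on N7. The product is drawn with a formal negative charge on C2 and a formal positive charge on N1; the reactant carries no formal charges.

The saddle point and the minima on both sides of it were optimised at B3LYP-D3(BJ)/def2-SVP in the gas phase. The other two levels are single points on those structures.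

Questions to keep for later. How high is the barrier for opening the ring this way? What does each of the other two levels do to that number?

Convention for the notes: unless something else is named, an energy here is an electronic energy at B3LYP-D3(BJ)/def2-SVP in the gas phase, and a barrier is counted from the minimum at the reactant end of the path.

Shifts come next, with the level that keeps the small basis set taken up front. Here, set against B3LYP-D3(BJ)/def2-SVP, B3LYP/def2-SVP//B3LYP-D3(BJ)/def2-SVP moves the barrier, counted from the minimum at the reactant end of the path, by 0.3 kcal/mol, which counts as about the same, both in electronic energy in the gas phase. Then the level with the triple-zeta basis set: set against B3LYP-D3(BJ)/def2-SVP, M06-2X/def2-TZVP//B3LYP-D3(BJ)/def2-SVP raises the barrier, counted from the minimum at the reactant end of the path, by 5.7 kcal/mol, both in electronic energy in the gas phase.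

Now the barriers themselves, in the same sequence of levels. For the ring opening at the geometry's own level I have a barrier of 67.3 kcal/mol in electronic energy above the minimum at the reactant end of the path at B3LYP-D3(BJ)/def2-SVP in the gas phase. The single points on these structures yield a barrier of 67.6 kcal/mol in electronic energy above the minimum at the reactant end of the path at B3LYP/def2-SVP//B3LYP-D3(BJ)/def2-SVP in the gas phase. The remaining level returns a barrier of 73.0 kcal/mol in electronic energy above the minimum at the reactant end of the path at M06-2X/def2-TZVP//B3LYP-D3(BJ)/def2-SVP in the gas phase.

Reaction energies, ring to open chain, kept apart from the barriers. The optimisation level has a 65.2 kcal/mol reaction energy in electronic energy between the minima at the two ends of the path at B3LYP-D3(BJ)/def2-SVP in the gas phase. Next comes a 65.1 kcal/mol reaction energy in electronic energy between the minima at the two ends of the path at B3LYP/def2-SVP//B3LYP-D3(BJ)/def2-SVP in the gas phase. The entry that closes these notes is a 70.1 kcal/mol reaction energy in electronic energy between the minima at the two ends of the path at M06-2X/def2-TZVP//B3LYP-D3(BJ)/def2-SVP in the gas phase.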